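`[CH:5]1=[CH:8][CH2:4][S:1][CH:2]=[CH:6]1>>[CH:5](/[CH:8]=[CH2:4])=[CH:6]/[CH:2]=[S:1]`

`Brc1ccc([C:5]2=[CH:8][CH2:4][S:1][CH:2]=[CH:6]2)cc1>>Brc1ccc(/[C:5]([CH:8]=[CH2:4])=[CH:6]/[CH:2]=[S:1])cc1`

Taken from left to right as drawn, the one reaction is a six-electron ring opening of a 2H-thiopyran, in which the bond from sulfur to the saturated ring carbon breaks, to an open-chain thiocarbonyl compound with a cis middle double bond and so is the other.

Common to both members is the skeleton. On the left-hand side stands a six-membered ring of S1, C2, C6, C5, C8 and C4, with double bonds C6-C2 and C8-C5 and with C4 as the saturated carbon bound to sulfur. On the right-hand side stands an open chain with the atoms in the sequence C4, C8, C5, C6, C2, S1, its ends a methylene group at C4 and a thiocarbonyl group at C2. S1-C4 breaks, and the ring is gone with it. S1-C2 rises to a double bond, C4-C8 rises to a double bond and C5-C6 rises to a double bond. C8-C5 drops to a single bond and C6-C2 drops to a single bond. The hydrogen member has a hydrogen atom on C5; the 4-bromophenyl member has a 4-bromophenyl group on C5, and that group is the one change between the members. On the left-hand side C5 is a ring atom double-bonded to C8, on the right-hand side a chain atom double-bonded to C6, so on each side the group stands on an atom whose bonds change. C8 lies between C5 and C4, the carbon end of the broken bond.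

What is compared throughout is the electronic reaction energy at B3LYP-D3(BJ)/def2-SVP; structures are not part of the comparison: reactants and products are the gas-phase ones in both media; both reaction energies are defined alike: the difference between the reactant and the product, each at its lowest located minimum, with the left-hand side subtracted; a difference of 1.0 kcal/mol or less is too close to call; above that, the lower reaction energy is the more negative or less positive one.

Taken in the gas phase, the reaction energy is 12.9 kcal/mol in the hydrogen member's case and 14.5 kcal/mol in the 4-bromophenyl member's; the hydrogen member's reaction energy is the lower of the two, by 1.6 kcal/mol.

In a conductor-like polarizable continuum model of toluene, 12.2 kcal/mol is computed as the reaction energy of the hydrogen member, 13.9 kcal/mol as that of the 4-bromophenyl member, so that the hydrogen member lies 1.7 kcal/mol lower.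

Subtracting the hydrogen member's reaction energy from the 4-bromophenyl member's gives the energy of a formal exchange: the 4-bromophenyl member's reaction forwards, the hydrogen member's backwards.

On going from the gas phase to the conductor-like model of toluene the reaction energy of the hydrogen member shifts by -0.7 kcal/mol, the one of the 4-bromophenyl member by -0.6 kcal/mol: the difference goes from +1.6 kcal/mol to +1.7 kcal/mol, a change of 0.1 kcal/mol.

For this class the count runs over 222 pairs, which draw on 205 reactions: by size, reaction energies shift by 0.7 kcal/mol in the median and differences change by 0.3 kcal/mol; eight in ten differences change by no more than 0.6 kcal/mol; for the 181 pairs that can be ranked in the gas phase, the ranking in the conductor-like model of toluene is the same in 177, reversed in none and too close to call in 4; this pair is part of that count.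

On a further pair from this class, take the difference as it stands in the gas phase and use that value in the conductor-like model of toluene: eight pairs out of ten stay within 0.6 kcal/mol; the lower member stays the lower in 177 of 181 pairs that can be ranked; single reaction energies are shifted at least twice as much, 0.7 kcal/mol against 0.3 kcal/mol in the median; what is measured is the change of medium, not the error of the continuum model.

This pair: a change of 0.1 kcal/mol in the difference, within the 0.6 kcal/mol that covers eight pairs in ten; in the gas phase as in the conductor-like model of toluene, the lower reaction energy belongs to the hydrogen member.

How often such an estimate holds was counted on some computed cases of the class; for further cases it may hold less often.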